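Groups on the reacting atoms, read straight off the drawing of `C/[N+:9]([CH2-:3])=[CH:8]\C#N.CO[C:1](C)=[CH2:6]>>CO[C@@:1]1(C)[CH2:3][N:9](C)[C@H:8](C#N)[CH2:6]1`: C8 carries a cyano group and one hydrogen, N9 a methyl group, C3 two hydrogens, C1 a methoxy group and a methyl group, C6 two hydrogens.

The step drawn here, read from left to right, is a 1,3-dipolar cycloaddition of an azomethine ylide to an alkene.

The ylide is the left-hand species. Its three-atom chain runs C3, N9, C8, with N9 in the middle. As drawn, N9 has the formal positive charge and C3 the formal negative charge; N9 is double-bonded to C8 and single-bonded to C3. The two ends of the chain differ: C3 is a methylene end, while C8 is a carbon with one hydrogen and the cyano group, whose carbon is bonded directly to C8.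

The alkene is the right-hand species, with C1 double-bonded to C6. Its two carbons differ as well: C1 has no hydrogen and carries the methoxy oxygen and a methyl carbon, while C6 is a methylene end. The methoxy oxygen is bonded directly to C1 and has a methyl group of its own.

Now the bonds. Two bonds form: C8-C6 and C3-C1. C6-C1 drops to a single bond. Each new bond joins a substituted carbon to a methylene carbon: the cyano-bearing C8 goes to the methylene C6, and the methylene C3 goes to C1 with its methoxy and methyl groups. Every atom of the two reactants ends up in the product.

The product is a saturated five-membered ring with one nitrogen, a pyrrolidine. Going round it: C1, C3, N9, C8, C6, and back to C1. N9 keeps its methyl group, has three single bonds and carries no formal charge. C1 holds the methoxy and methyl groups; C8 holds the cyano group and its one hydrogen. C3 and C6 are the ring methylenes, and C1 has both of them as neighbours. C1 and C8 are both stereocentres in the drawn product, with C6 between them.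

The saddle point under study is the endo one, and the path was followed from it down to both ends. Endo and exo go by the alkene's methyl group here, and not by its ether group.

A bond's progress is the share made of its change in Wiberg bond order from end to end of the path; the energies, electronic, in the gas phase, at B3LYP-D3(BJ)/def2-SVP, count from the complex of the two partners. This step's barrier is 9.8 kcal/mol and its reaction energy -43.1 kcal/mol. The saddle point has C8-C6 at 2.44 Å (bond order 0.27) and C3-C1 at 2.29 Å (bond order 0.30). 29%: so far, on the mean, the two forming bonds have come at the saddle point; over 258 steps of the class, computed alike, the median is 27%, and the middle eight tenths run from 20% to 30%: this step lies at the upper edge of that span, within a point of its end. Of these steps the half with a reaction energy of -43.0 kcal/mol or under has its saddle points at a median of 26%, the other half at 27%: within a point of each other: in this class the two halves do not part; this step is of the more downhill half. From class to class: of the 87 classes computed alike, the third whose median reaction energies are the most downhill (-107.9 kcal/mol to -31.5 kcal/mol) has its classes' saddle points at a median of 27%, the middle third 39%, the third at the uphill end (-9.5 kcal/mol to +39.7 kcal/mol) 51%; this step's class, at -43.0 kcal/mol, is of the first third; for related steps textbooks know this direction, the more downhill the earlier the saddle point, as the Hammond postulate. On a next step of this step's class allow for 7 points to either side of the class's median: eight of ten or more of its steps lie within that. For steps of this kind the more reliable ωB97M-V/def2-TZVP puts the reaction energy about 9 kcal/mol lower than B3LYP-D3(BJ)/def2-SVP does, which would make it about -52 kcal/mol for this step. At ωB97M-V/def2-TZVP the median reaction energy for this step's class would be about -52 kcal/mol in place of -43.0 kcal/mol.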